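A: `C/[CH:8]=[C:13](\N)[CH:10]=[C:1](N)N>>C[CH:8]1[C:1](N)(N)[CH:10]=[C:13]1N` is the first reaction, `C1[N:3]([CH3:14])[C@@H:4]1[C:9]#[CH:5]>>C([N:3]=[CH2:14])[CH:4]=[C:9]=[CH2:5]` the second reaction. Which has the higher barrier, the closure of a triamino diene to a cyclobutene or the hydrogen shift that opens an ethynyl aziridine to an allene with an imine end, and how does the gap between the two change from electronic energy to free energy?

B: Start with the diene and say what sits on C8, C13, C10 and C1.

A: The chain runs C8, C13, C10, C1. C8 carries a methyl group and one hydrogen and is drawn with a double bond to C13. C13 carries an amino group and a single bond to C10. C10 carries one hydrogen and a double bond to C1, and C1 ends the chain with two amino groups.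

B: The two chain ends, C1 and C8, have no bond between them at the start.

A: C1-C8 forms, the one new bond of the ring closure. No bond is lost outright. C1-C10 drops to a single bond, C13-C10 rises to a double bond, and C13-C8 drops to a single bond. The product is a cyclobutene, a ring of four carbons. Its double bond lies between C10 and C13. The methyl group stays on C8, the two amino groups stay on C1, now a saturated carbon, and the third amino group stays on C13.

B: At the saddle point the reacting atoms C1, C8, C13 and C10 form a ring of four.

A: Yes.

B: Now the aziridine, beginning at N3.

A: The reactant is an aziridine, a ring of three atoms. N3, C4 and a methylene carbon without a label make it up. N3 carries the methyl group C14, and H14 is one of its three hydrogens. C4 carries one hydrogen and the ethynyl group, in which C9 is drawn with a triple bond to the terminal C5.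

B: H14 starts on C14 and ends on C5.

A: C14-H14 breaks and C5-H14 forms. N3-C4 breaks, which opens the aziridine ring. C14-N3 rises to a double bond, and C4-C9 rises to a double bond. C9-C5 is drawn triple in the reactant and double in the product. The product is an open chain. At one end stands the imine of N3 and the methylene C14, then comes the unlabelled methylene, then the allene C4, C9, C5, whose terminal C5 holds two hydrogens, the former H14 among them. The reacting atoms C14, H14, C5, C9, C4 and N3 form a ring of six at the saddle point.

B: Compare the groups: amino groups on one side, a ring nitrogen on the other.

A: Both are rearrangements of one molecule that holds carbon, nitrogen and hydrogen, both bear a methyl group, and in both the multiple bonds move around a ring of reacting atoms. The first reaction makes a ring and leaves all three amino groups untouched; the second reaction opens a ring and turns an amine nitrogen into an imine nitrogen. The new bond of the first reaction joins two carbons. The new bond of the second reaction joins a carbon and a hydrogen, and two bonds break beside it. Read off the drawings, one or more of the bonds that form or break in the second reaction end at a hydrogen atom, in the first reaction none does; both start from one molecule and end as one. Each barrier is counted from the minimum at the reactant end of the path; all stand at ωB97M-V/def2-TZVP on geometries from B3LYP-D3(BJ)/def2-SVP in the gas phase. Zero-point and thermal terms come from a frequency calculation at B3LYP-D3(BJ)/def2-SVP, at 298.15 K. The first reaction's barrier in kcal/mol: electronic energy 43.2; with zero-point energy 41.5; enthalpy 41.4; free energy (harmonic, 1 atm) 41.8; free energy (low modes after Grimme, 1 M) 41.8. From electronic energy to free energy, the second reaction's barrier in kcal/mol reads 38.4 (electronic energy), 35.1 (zero-point energy added), 34.5 (enthalpy), 35.7 (free energy, harmonic, 1 atm), 35.7 (free energy, low modes after Grimme, 1 M). A move of the standard state from 1 atm to 1 M changes neither free-energy barrier: one species goes in and one saddle point comes out in each reaction. What is left of the last step once the standard state is set aside, 0.0 in the first reaction and 0.0 kcal/mol in the second, is the low modes' treatment after Grimme.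

A: Ring closure set against hydrogen shift, the calculation finds that in electronic energy the first reaction's barrier is the higher by 4.8 kcal/mol, in free energy (low modes after Grimme, 1 M) by 6.1 kcal/mol: the gap has grown by 1.3 kcal/mol.

B: C14-H14 breaks in the aziridine. The diene keeps every bond to hydrogen that it starts with.

A: Computed for the two, zero-point energy shifts the second reaction's barrier by -3.3 and the first reaction's by -1.7 kcal/mol; 1.6 kcal/mol lies between the two steps, and the lower one is the second reaction's.

B: Count the bonds to hydrogen on the methyl and amino groups and on the chain carbons.

A: The diene has three on its methyl group, six on its three amino groups and one each on C8 and C10. The aziridine has three on C14, two on the ring methylene, one on C4 and one on C5. In the calculation, above 2,500 cm-1 the first reaction has eleven modes in the reactant and eleven at the saddle point, the second seven and six; in both the first count equals the number of bonds to hydrogen atoms.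

B: C14-H14 is the one bond to hydrogen that breaks, and C5-H14 forms.

A: Split by region, the modes above 2,500 cm-1 move the first reaction's barrier by +0.1 and the second's by -4.6 kcal/mol: the second reaction's part is the lower by 4.7 kcal/mol; all other modes together move the first's by -1.8 and the second's by +1.3 kcal/mol. For a hydrogen shift beside a carbon-carbon ring closure, the zero-point step is the lower where a hydrogen is among the atoms whose bonds form or break, as in 79 of 100 pairs of this kind. The modes above 2,500 cm-1 are the stretches of the bonds to hydrogen; in the second reaction the one such bond that breaks has no stretch of that kind at the saddle point: it has become the motion over the barrier, which carries no zero-point energy: so the second reaction's barrier with zero-point energy falls.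

B: Place the closure of C1-C8 among other four-atom ring closures that leave hydrogen alone.

A: Among the 2,894 reactions from one molecule with no hydrogen among the atoms whose bonds form or break, whose changing bonds close a ring of four, the zero-point step has a median of -1.9 and its first and last tenth at -3.3 and -0.8 kcal/mol: the first reaction's, -1.7 kcal/mol, lies between these two tenths.

B: Now H14, carried from C14 to C5, carbon to carbon.

A: Among the 830 reactions from one molecule, where a hydrogen goes from carbon to carbon, the zero-point step has a median of -3.7 and its first and last tenth at -5.2 and -2.7 kcal/mol: the second reaction's, -3.3 kcal/mol, lies between these two tenths.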